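`CC[NH+:5](CC)[BH3-:9].C[CH:2]=[O:1]>>CC[N:5](CC)[BH2:9].C[CH2:2][OH:1]`

`C1CC1[NH+:5](C1CC1)[BH3-:9].C[CH:2]=[O:1]>>C1CC1[N:5](C1CC1)[BH2:9].C[CH2:2][OH:1]`

The two reactions shown share their class: either one, taken from left to right as drawn, is a transfer of two hydrogens from an amine borane to a carbonyl group.

The single change between the two structures is the group on N5: the ethyl member carries two ethyl groups on that nitrogen, the cyclopropyl member two cyclopropyl groups. On the left-hand side of each reaction stand two molecules. In the amine borane, N5 is bonded to H5 and to B9, B9 bears H9 and two further hydrogens, N5 has a positive formal charge and B9 a negative one. The carbonyl compound has a double bond C2-O1, with a methyl group and a hydrogen on C2. On the right-hand side stand two neutral molecules: a boron compound in which B9 bears two hydrogens and N5 bears only B9 and its two varied groups, and an alcohol. H5-O1 and H9-C2 are the two new bonds, H5-N5 and B9-H9 are the two that break, and C2-O1 drops to a single bond. In both members the varied groups sit directly on N5, an atom whose bonds change, on the left-hand side and on the right-hand side alike, and they stand next to B9, one atom removed through N5. C2 and O1 lie in the other molecule on each side, which is the same in both members.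

What is compared throughout is the reaction energy at B3LYP-D3(BJ)/def2-SVP in the gas phase; a difference of 1.0 kcal/mol or less is too close to call; above that, the lower reaction energy is the more negative or less positive one; a reaction energy is, for both members, the difference between the separate, relaxed molecules of the two sides, left-hand side subtracted from right-hand side; the structures of reactants and products were optimised once, at B3LYP-D3(BJ)/def2-SVP, and their harmonic frequencies come from that level too; free energy is meant at 298.15 K, with each molecule as an ideal gas at 1 atm. For the reaction energy in electronic energy the calculation returns -19.1 kcal/mol for the ethyl member and -21.2 kcal/mol for the cyclopropyl member; the difference comes to 2.1 kcal/mol, and the lower value belongs to the cyclopropyl member. The reaction energies in free energy are -16.8 kcal/mol (the ethyl member) and -18.5 kcal/mol (the cyclopropyl member); the two differ by 1.7 kcal/mol, with the cyclopropyl member the lower. Subtracting the ethyl member's reaction energy from the cyclopropyl member's gives the energy of a formal exchange: the cyclopropyl member's reaction forwards, the ethyl member's backwards. From electronic energy to free energy, +2.3 kcal/mol is the shift of the ethyl member's reaction energy and +2.7 kcal/mol that of the cyclopropyl member's; the difference between the two changes by 0.4 kcal/mol, from -2.1 kcal/mol to -1.7 kcal/mol. The count for this class covers 271 pairs built from 249 reactions: the median sizes are 2.0 kcal/mol for the shift of a reaction energy and 0.4 kcal/mol for the change of a difference; in eight pairs out of ten the change stays at 0.8 kcal/mol or less; a lower member is named in electronic energy in 198 pairs; in free energy that member stays lower in 184, gives way in none, and the call is too close in 14; this pair is part of that count. Given a further pair from this class, the difference in free energy can be put equal to the one in electronic energy, a rule that is off by 0.8 kcal/mol or less eight times out of ten; the lower member stays the lower in 184 of 198 pairs that can be ranked; the 0.4 kcal/mol of a difference compares with 2.0 kcal/mol for a reaction energy on its own: at least double; the 0.8 kcal/mol reflects how the differences scatter, not how accurate the harmonic treatment is. Held against that rule, this pair's difference changes by 0.4 kcal/mol, within the rule's 0.8 kcal/mol; the ranking is the same both times: the cyclopropyl member lies lower in electronic energy and in free energy.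

How often such an estimate holds was counted on some computed cases of the class; for further cases it may hold less often.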